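The vinyl member is `C=C[C:7]#[N+:4][O-:1].FC(F)(F)Oc1ccc([C:9]#[N:5])cc1>>C=C[c:7]1[n:4][o:1][c:9](-c2ccc(OC(F)(F)F)cc2)[n:5]1`, and the hydrogen member is `[CH:7]#[N+:4][O-:1].FC(F)(F)Oc1ccc([C:9]#[N:5])cc1>>FC(F)(F)Oc1ccc(-[c:9]2[o:1][n:4][cH:7][n:5]2)cc1`.

As drawn, from left to right, either reaction is a 1,3-dipolar cycloaddition of a nitrile oxide to a cyano group.

Same in both: the partner. It is a benzene ring carrying a cyano group, C9 triple-bonded to N5, with a trifluoromethoxy group para to it. Same too is the reacting core of the other molecule, a nitrile oxide: C7 triple-bonded to N4, N4 bearing the positive charge, and O1, singly bonded to N4, bearing the negative one. The nitrile oxide brings the three atoms C7, N4 and O1; the cyano group brings the two atoms C9 and N5. Two bonds form: C7-N5 and O1-C9. As drawn, no bond breaks in either reaction. C7-N4 and N5-C9 are triple bonds in the reactants and bonds of the new ring in the products. The product ring has five atoms, running C7, N4, O1, C9, N5 and back to C7, and it is an oxadiazole.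

The one group that is changed sits on C7 itself, an atom of the new bond C7-N5. The vinyl member has a vinyl group there, two carbons joined by a double bond, and the hydrogen member has a hydrogen atom. The product of the vinyl member is the oxadiazole with the vinyl group on C7 and the aryl group on C9; the product of the hydrogen member has hydrogen on C7 and that same aryl group on C9.

Every barrier below is computed at B3LYP-D3(BJ)/def2-SVP in the gas phase; gaps of 1.0 kcal/mol or less are left uncalled; each structure is optimised at B3LYP-D3(BJ)/def2-SVP, and the harmonic frequencies are computed on it at the same level; the two barriers have one kind of zero: the separated molecules; to get the zero-point-corrected energy, the harmonic vibrations' zero-point energy is added to the electronic energy.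

In electronic energy, the vinyl member has a barrier of 8.3 kcal/mol and the hydrogen member one of 11.8 kcal/mol: the vinyl member has the lower one, by 3.5 kcal/mol.

For the vinyl member the barrier in the zero-point-corrected energy is 9.0 kcal/mol, for the hydrogen member it is 13.0 kcal/mol; the gap is 4.0 kcal/mol, and the lower barrier is the vinyl member's.

Going from electronic energy to the zero-point-corrected energy, the barrier of the vinyl member moves by +0.7 kcal/mol, that of the hydrogen member by +1.2 kcal/mol; the hydrogen member's barrier less the vinyl member's makes a gap of +3.5 kcal/mol before the change and of +4.0 kcal/mol after, a move of 0.5 kcal/mol.

For the 60 pairs counted in this class, which 45 reactions make up, the sizes of the moves have these medians: 0.8 kcal/mol for a barrier, 0.3 kcal/mol for a gap; for eight of ten gaps the move is 0.6 kcal/mol or less; counted over the 44 pairs whose gap is called in electronic energy: the same order in the zero-point-corrected energy in 44, the other order in none, too close to call in none; this pair is one of those counted.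

Turning to a further pair of the class, the gap in the zero-point-corrected energy is usually found within 0.6 kcal/mol of the gap in electronic energy; a single barrier is another matter: its median move, 0.8 kcal/mol, is at least twice the gap's, 0.3 kcal/mol; none of these numbers says how accurate the harmonic treatment is.

Worked on this pair: a move of 0.5 kcal/mol, within the 0.6 kcal/mol that eight of ten keep; the vinyl member has the lower barrier in electronic energy and in the zero-point-corrected energy alike: the order holds.

How often such an estimate holds was counted on some computed cases of the class; for further cases it may hold less often.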